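`C/[N:4]=[N+:2](\C)[N-:6]c1ccccc1Cl.Br[C:3]#[CH:9]`

Five atoms make up the ring in which the bonds change: N4, N2 and N6 from one molecule, C3 and C9 from the other, in this reaction: `C/[N:4]=[N+:2](\C)[N-:6]c1ccccc1Cl.Br[C:3]#[CH:9]>>C[N:4]1[N:2](C)[N:6](c2ccccc2Cl)[C:3](Br)=[CH:9]1`. The nitrogen compound is an open chain of three nitrogens. N4, at one end, carries a methyl group and is joined to N2 by a double bond. N2, in the middle, carries the second methyl group and the positive charge. N6, at the other end, carries the negative charge and a phenyl ring, and that ring has a chlorine on the carbon beside the one bonded to N6. The other molecule is bromoacetylene, a two-carbon alkyne: C3 carries the bromine, C9 carries the one hydrogen, and a triple bond joins them. The alkyne adds across the two ends of the nitrogen chain. The new bond N4-C9 forms at one end, and the new bond N6-C3 forms at the other. In the same step N4-N2 drops to a single bond and C9-C3 drops to a double bond. What comes out is a neutral five-membered ring with three nitrogens in a row and a carbon-carbon double bond, and both formal charges are gone.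

A card (the numbers of one class's reactions, counted together) of this reaction's class rests on 47 reactions that we have computed ourselves; each is, as drawn, a 1,3-dipolar cycloaddition of an azimine to an alkyne; all of them pair an azimine that bears methyl groups on its middle nitrogen and one end nitrogen and a group on the other, with a terminal alkyne; of each the card counts the path that bonds the substituted carbon of the alkyne to the end nitrogen of the dipole that bears no methyl group; their size: 15 to 19 non-hydrogen atoms in all. The level is ωB97M-V/def2-TZVP//B3LYP-D3(BJ)/def2-SVP in the gas phase, the energies are electronic, and a barrier counts from the separated molecules. On the card the middle eight tenths of the barriers run from 11.3 kcal/mol to 17.7 kcal/mol, around a median of 15.1 kcal/mol. On its own members, one left out at a time, the card's estimate errs by 2.4 kcal/mol on the mean and stays within two kcal/mol for 51% of them. Left out in its turn, this reaction is given 15.0 kcal/mol. The calculation on this reaction itself puts the barrier at 21.5 kcal/mol. Of the card's barriers eight in ten fill a range, and this one lies over its upper end. The estimate missed by 6.5 kcal/mol, too low; that is larger than the card's mean error of 2.4 kcal/mol. At the saddle point, N4-C9 spans 1.96 Å to 2.06 Å over the card's middle eight tenths, is estimated at 2.01 Å and calculated at 2.05 Å; N6-C3 spans 2.24 Å to 2.46 Å over the card's middle eight tenths, is estimated at 2.33 Å and calculated at 2.20 Å. Which of the two forming bonds is the longer, the estimate has right: N6-C3.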